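A: On seeing `[CH2:2]=[C:1](/[CH:9]=[CH:6]\[CH3:7])C1CCC1` and `[CH2:7]=[CH:6]/[CH:9]=[C:1](\[CH3:2])C1CCC1`, the forecaster thought of a hydrogen moving from one end of a diene to the other. H7 sits on the methyl carbon C7. The chain runs from C7 over C6, C9 and C1 to the methylene carbon C2, and C1 also bears the cyclobutyl ring.

B: What has to change, read off the drawing alone?

A: H7-C7 breaks and H7-C2 forms. C7-C6 rises to a double bond and C6-C9 drops to a single bond. C9-C1 rises to a double bond and C1-C2 drops to a single bond. The old methyl becomes a methylene end, and the old methylene end becomes a methyl.

B: How did the forecaster get from that to a picture of the saddle point?

A: The forecaster reasoned that the cis arrangement at the inner double bond would let H7 reach across to C2. It thought that no charges would develop and that the old bond would not be gone before the new one is made. The hydrogen was therefore expected to lie roughly midway between the two carbons. The forecaster argued that the step should release some energy, which might pull the saddle point a little toward the reactant. On the lengths, it guessed that the bond to C7 would be the shorter of two stretched bonds to hydrogen. Its committed guess for the position was a central transition state.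

B: And the height?

A: The forecaster judged that the cyclobutyl group would neither help nor hurt the cyclic arrangement by much. It expected a barrier typical of thermal shifts of this kind in open-chain dienes.

B: Then the geometry. Where is H7 on its way to C2?

A: The optimised saddle point has an H7-C2 distance of 1.44 Å at the transition state. The forecast of 1.46 Å for H7-C2 is 0.02 Å longer than the calculated value and counts as a hit.

B: What about the side it is leaving?

A: H7 starts from an H7-C7 distance of 1.10 Å at the reactant end of the path, and the saddle point shows an H7-C7 distance of 1.43 Å at the transition state. For this breaking bond, the forecast of 1.40 Å for H7-C7 is 0.03 Å shorter than the calculated value and counts as a hit.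

B: Lengths are one measure. How far have the bonds themselves changed?

A: A convention for that: bond orders are Wiberg bond orders in the IAO basis and charges are IAO charges, at B3LYP-D3(BJ)/def2-SVP. By it, H7-C2 has made 48% of its change in bond order at the transition state, and H7-C7 has made 51% of its change in bond order. Along the carbon chain the calculation finds C7-C6 with a bond order of 1.38, C6-C9 with a bond order of 1.47 and C9-C1 with a bond order of 1.41.

B: Where does that put the saddle point along the path?

A: The blind forecast that the transition state would be central holds: the transition state is central.

B: Now the energy. Counted from where, and how?

A: Barriers are counted from the reactant at its lowest located minimum; unless something else is named they are given in electronic energy, in the gas phase, at ωB97M-V/def2-TZVP//B3LYP-D3(BJ)/def2-SVP. The product side comes with a reaction energy in electronic energy between the separate, relaxed molecules of the two sides at ωB97M-V/def2-TZVP//B3LYP-D3(BJ)/def2-SVP in the gas phase that comes to -2.5 kcal/mol. The climb comes out as a 37.7 kcal/mol barrier in electronic energy above the reactant at its lowest located minimum at ωB97M-V/def2-TZVP//B3LYP-D3(BJ)/def2-SVP in the gas phase.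

B: How does the forecast stand against it?

A: The blind forecast of 33.0 kcal/mol for the barrier in electronic energy above the reactant at its lowest located minimum at ωB97M-V/def2-TZVP//B3LYP-D3(BJ)/def2-SVP in the gas phase lies 4.7 kcal/mol under the calculated value.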